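Take the reaction as drawn and ask which bonds between the labelled atoms have to be made and broken: `C[C:9](F)=[C:3]=O.COC(=O)OC[CH:8]=[O:7]>>COC(=O)OC[C@H:8]1[C@:9](C)(F)[C:3](=O)[O:7]1`. As drawn, from left to right, this step is a [2+2] cycloaddition of a ketene with a carbonyl compound to a beta-lactone. What changes, then? Two bonds form, C9-C8 and C3-O7. C9-C3 drops to a single bond, and C8-O7 drops to a single bond.

Now look at each molecule. What does the ketene `C[C:9](F)=[C:3]=O` bring? C3 stands between two double bonds, one to C9 and one to its own oxygen atom. That oxygen carries no label, and it stays a carbonyl oxygen through the step. C9 bears two substituents, a methyl group and a fluorine atom, and it has no hydrogen.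

And the second molecule? `COC(=O)OC[CH:8]=[O:7]` is an aldehyde, with O7 as its carbonyl oxygen. Its carbonyl carbon, C8, bears one hydrogen and a methylene group. That methylene group is bonded to an oxygen atom of a methyl carbonate group, so the chain beyond C8 runs from the methylene group through an oxygen to a carbonyl carbon, and on through a second oxygen to a methyl group. None of the atoms in this chain carries a label, and none of its bonds changes as drawn.

What is new in the product, `COC(=O)OC[C@H:8]1[C@:9](C)(F)[C:3](=O)[O:7]1`? It has a four-membered ring of C8, C9, C3 and O7. C3 is now a ring carbonyl carbon, C9 a quaternary carbon still bearing its methyl group and fluorine atom, and C8 still bears its hydrogen and the carbonate chain. Both C8 and C9 are drawn as stereocentres.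

Barriers from the separated molecules, in electronic energy, in the gas phase, on geometries optimised at B3LYP-D3(BJ)/def2-SVP. The barrier of this step: 19.3 kcal/mol at M06-2X/def2-TZVP; 19.1 kcal/mol at ωB97M-V/def2-TZVP; the move, -0.2 kcal/mol. Its class, 357 steps computed alike, has a median of -0.9 kcal/mol for that change, with eight of ten from -1.3 kcal/mol to 0.0 kcal/mol: this step lies inside that span. For a next step of this class computed alike: add the class's median to the barrier at M06-2X/def2-TZVP and allow for 0.9 kcal/mol: so near the sum came to the barrier at ωB97M-V/def2-TZVP in eight of ten or more of these steps. This step's own sum, 18.4 kcal/mol, misses its barrier at ωB97M-V/def2-TZVP by 0.7 kcal/mol: within the allowance.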